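Here is my reaction, `Clc1cccc([N:6]=[N+:1]=[N-:5])c1.FC(F)(F)OC[C:7]#[CH:8]>>FC(F)(F)OC[c:7]1[n:5][n:1][n:6](-c2cccc(Cl)c2)[cH:8]1`: how high is its barrier, and what does its transition state look like?

At first sight the forecaster judged that neither molecule was strongly activated. The step drawn here, read from left to right, is a 1,3-dipolar cycloaddition of an azide to an alkyne. Take the drawing atom by atom: partner A is `[N-:5]=[N+:1]=[N:6]c1cccc(Cl)c1`, which bears N1, N5 and N6, and partner B is `[CH:8]#[C:7]COC(F)(F)F`, which bears C7 and C8. The chlorophenyl group sits on N6, the trifluoromethoxymethyl group sits on C7, and C8 carries a hydrogen. Two bonds form, N6-C8 and N5-C7. The product holds a five-membered ring.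

Now follow the forecaster through these groups. The forecaster thought the chlorophenyl group would withdraw somewhat and spread out the electrons of the azide. It reasoned that the group on C7 would act as a mild inductive withdrawer from one carbon away. The forecaster concluded that the pairing would lack strong donor-acceptor matching. It expected the step to pay its intrinsic electronic cost unhelped. It also expected the loss of translational and rotational freedom to add an entropic penalty.

The two new bonds came next in its reasoning. The forecaster reasoned that C8 would be the open carbon and that N6 would carry the more localized lone pair. It expected N6-C8 to be the shorter and more advanced bond, and it expected N5-C7 to stay longer. It pictured both distances at a remove from their final ring values. It also pictured a transition state in the middle of the path.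

Now let us leave the forecast and open the calculation. Energies are given in free energy (harmonic, 1 atm) at PBE0-D3(BJ)/def2-TZVP//B3LYP-D3(BJ)/def2-SVP in the gas phase and a barrier is counted from the separated molecules, unless something else is named. Start with the electronic side, which shows a barrier that comes to 12.3 kcal/mol in electronic energy above the separated molecules at B3LYP-D3(BJ)/def2-SVP in the gas phase. Counting the free energy brings a barrier that comes to 26.9 kcal/mol in free energy (harmonic, 1 atm) above the separated molecules at PBE0-D3(BJ)/def2-TZVP//B3LYP-D3(BJ)/def2-SVP in the gas phase. The blind forecast of 36.0 kcal/mol for the barrier in free energy (harmonic, 1 atm) above the separated molecules at PBE0-D3(BJ)/def2-TZVP//B3LYP-D3(BJ)/def2-SVP in the gas phase was 9.1 kcal/mol too high. The whole step carries a reaction energy of -59.0 kcal/mol in free energy (harmonic, 1 atm) between the separate, relaxed molecules of the two sides at PBE0-D3(BJ)/def2-TZVP//B3LYP-D3(BJ)/def2-SVP in the gas phase.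

What does reshaping each molecule cost on the way to the saddle point? The electronic distortion energy of partner B at B3LYP-D3(BJ)/def2-SVP in the gas phase, 7.1 kcal/mol, is smaller than that of partner A, 18.0 kcal/mol. The contact between the two brings an electronic interaction energy of -12.9 kcal/mol between the two distorted partners at the transition state at B3LYP-D3(BJ)/def2-SVP in the gas phase. Next, look at the frontier orbitals. Partner A has the HOMO of partner A at -6.6 eV at B3LYP-D3(BJ)/def2-SVP and the LUMO of partner A at -1.4 eV at B3LYP-D3(BJ)/def2-SVP. Partner B has the HOMO of partner B at -8.0 eV at B3LYP-D3(BJ)/def2-SVP and the LUMO of partner B at 0.0 eV at B3LYP-D3(BJ)/def2-SVP. Setting one against the other, the gap from the HOMO of partner A to the LUMO of partner B at B3LYP-D3(BJ)/def2-SVP, 6.6 eV, and the gap from the HOMO of partner B to the LUMO of partner A at B3LYP-D3(BJ)/def2-SVP, 6.6 eV, are about the same.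

Take the forming bonds one at a time. The optimised saddle point has N6-C8 at 2.19 Å at the transition state. The forecast of 2.15 Å for N6-C8 was 0.04 Å too short, which counts as a hit. The other forming bond shows N5-C7 at 2.18 Å. The forecast of 2.30 Å for N5-C7 was 0.12 Å too long, which counts as a hit. The path closes with N6-C8 at 1.36 Å at the product end of the path and N5-C7 at 1.36 Å.

How far have these bonds come at the saddle point? One definition is needed here: by bond order is meant the Wiberg bond order in the IAO basis, by charge the IAO charge, at B3LYP-D3(BJ)/def2-SVP. The two forming bonds carry an N6-C8 bond order of 0.28 at the transition state and an N5-C7 bond order of 0.29. The two forming bonds have made 22% of their change in bond order on average, with a synchronicity of 0.99 at the transition state. Inside the two molecules stand an N1-N5 bond order of 2.13 at the transition state and a C8-C7 bond order of 2.54. Between the molecules, the calculation assigns a net charge of -0.01 e on partner A at the transition state and a net charge of 0.01 e on partner B at the transition state. Along the path the bonds change in one stage. The blind forecast that the transition state would be central does not hold: the saddle point is early.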